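`C[C@@H:6]1[CH:8]=[C:5](C(F)(F)F)[CH2:9][O:7][C:4]1=O`

What happens to the barrier for losing carbon dioxide from this ring when the group on C5 is changed?

Let us start with the one position that varies, the group on C5. Four groups are tried there: trifluoromethyl, 4-nitrophenyl, fluoro and chloro. Everything else stays as drawn: a methyl group on C6, a carbonyl carbon at C4, a ring oxygen at O7, a methylene at C9 and a hydrogen on C8.

Take the trifluoromethyl member as the model and write the whole reaction out: `C[C@@H:6]1[CH:8]=[C:5](C(F)(F)F)[CH2:9][O:7][C:4]1=O>>C/[CH:6]=[CH:8]/[C:5](C(F)(F)F)=[CH2:9].O=[C:4]=[O:7]`. The reactant, `C[C@@H:6]1[CH:8]=[C:5](C(F)(F)F)[CH2:9][O:7][C:4]1=O`, is a ring of six atoms with one carbon-carbon double bond in the ring and a carbonyl group on it. Walk round the ring with me. C6 is joined to C4 and to C8, C8 is double-bonded to C5, C5 is joined to C9, C9 to O7, and O7 back to C4.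

Two ring bonds are lost in this step: C6-C4 breaks and C9-O7 breaks. The ring falls apart into two molecules. One is carbon dioxide, `O=[C:4]=[O:7]`, made from C4, O7 and the carbonyl oxygen. For that, O7-C4 rises to a double bond. The other is the diene, `[CH2:9]=[C:5](/[CH:8]=[CH:6]/C)C(F)(F)F`, whose four chain carbons run C6, C8, C5, C9. There C6-C8 rises to a double bond, C5-C9 rises to a double bond, and C8-C5 drops to a single bond. All four members share this bookkeeping, atom for atom.

Now look at where the group sits. C5 belongs to neither of the breaking bonds. C9, one end of C9-O7, is bonded directly to C5. C6, one end of C6-C4, is two bonds away through C8. O7 is also two bonds away, and C4 is three bonds away by either route round the ring.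

As drawn, the four groups fall into two pairs. In the fluoro and chloro members, `C[C@H:6]1[CH:8]=[C:5](F)[CH2:9][O:7][C:4]1=O` and `C[C@H:6]1[CH:8]=[C:5](Cl)[CH2:9][O:7][C:4]1=O`, one halogen atom is bonded directly to C5. In the other pair a carbon atom is bonded to C5. In the trifluoromethyl group that carbon bears three fluorine atoms. In the 4-nitrophenyl member, `C[C@@H]1C=C(c2ccc([N+](=O)[O-])cc2)COC1=O`, it belongs to a benzene ring with a nitro group on the ring carbon opposite.

That leaves us three questions. How high is the barrier in each pair? What does the transition state look like? And does the energy of the whole reaction go along with the barrier?

Before any number, the convention: unless something else is named, an energy here is an electronic energy at ωB97M-V/def2-TZVP on geometries from B3LYP-D3(BJ)/def2-SVP in the gas phase, and a barrier is counted from the reactant at its lowest located minimum.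

Start with the pair joined to C5 through carbon. In the calculation, the barrier in electronic energy above the reactant at its lowest located minimum at ωB97M-V/def2-TZVP//B3LYP-D3(BJ)/def2-SVP in the gas phase for the trifluoromethyl member, 45.4 kcal/mol, and that for the 4-nitrophenyl member, 45.1 kcal/mol, are about the same. Now the pair with a halogen on C5. Here the computed result is that the barrier in electronic energy above the reactant at its lowest located minimum at ωB97M-V/def2-TZVP//B3LYP-D3(BJ)/def2-SVP in the gas phase for the fluoro member, 46.8 kcal/mol, and that for the chloro member, 46.4 kcal/mol, are about the same. Over all four members the calculation spans a range of 1.7 kcal/mol between the lowest and the highest value of the barrier in electronic energy above the reactant at its lowest located minimum at ωB97M-V/def2-TZVP//B3LYP-D3(BJ)/def2-SVP in the gas phase in the series. Alongside it stands a range of 1.3 kcal/mol between the lowest and the highest value of the barrier in electronic energy above the reactant at its lowest located minimum at B3LYP-D3(BJ)/def2-SVP in the gas phase in the series.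

Next, the transition state. Two yardsticks serve there, distance and bond order, and by bond order is meant the Wiberg bond order in the IAO basis, at B3LYP-D3(BJ)/def2-SVP. Where on the path does this saddle point stand? As computed, the transition state is central in all four members.

How long is C9-O7 at that point? In the optimised structures, in rising order of the length of C9-O7 at the transition state: the trifluoromethyl member, 2.05 Å; the 4-nitrophenyl member, 2.09 Å, and the chloro member, 2.10 Å, and the fluoro member, 2.11 Å, about the same. The other breaking bond comes member by member, and the pair joined through carbon has a C6-C4 distance of 1.87 Å at the transition state of the trifluoromethyl member and a C6-C4 distance of 1.85 Å at the transition state of the 4-nitrophenyl member. The halogen pair carries a C6-C4 distance of 1.80 Å at the transition state of the fluoro member and a C6-C4 distance of 1.83 Å at the transition state of the chloro member.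

A carbon-carbon distance and a carbon-oxygen distance are two different rulers, and bond order puts both on one scale. How far has each bond come in the trifluoromethyl member? There, C6-C4 stands at 45% of its change in bond order at the transition state of the trifluoromethyl member, and C9-O7 stands at 64% of its change in bond order. Put as a plain statement, at the transition state of the trifluoromethyl member, C6-C4 is less advanced than C9-O7. And in the fluoro member? Its numbers are these: C6-C4 stands at 38% of its change in bond order at the transition state of the fluoro member, while C9-O7 stands at 65% of its change in bond order. For the remaining two members, C6-C4 stands at 41% of its change in bond order at the transition state of the chloro member, and C6-C4 stands at 43% of its change in bond order at the transition state of the 4-nitrophenyl member.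

Now the energy of the whole reaction, from the ring to the two separate molecules. In the calculation, in rising order of the reaction energy in electronic energy between the separate, relaxed molecules of the two sides at ωB97M-V/def2-TZVP//B3LYP-D3(BJ)/def2-SVP in the gas phase: the fluoro member, -3.9 kcal/mol; the chloro member, -1.8 kcal/mol; the 4-nitrophenyl member, -0.2 kcal/mol, and the trifluoromethyl member, 0.2 kcal/mol, about the same.

Does the reaction energy go along with the barrier here?

Among the four members, in every pair that differs in both, the lower barrier in electronic energy above the reactant at its lowest located minimum at ωB97M-V/def2-TZVP//B3LYP-D3(BJ)/def2-SVP in the gas phase goes with the higher reaction energy between the separate, relaxed molecules of the two sides.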